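`C/[N:8]=[CH:7]/[C:6](C1OCCO1)=[N+:3]=[N-:1]`

N8-N1 is the bond to be made in `C/[N:8]=[CH:7]/[C:6](C1OCCO1)=[N+:3]=[N-:1]>>C[n:8]1[cH:7][c:6](C2OCCO2)[n:3][n:1]1`. As drawn, from left to right, this step is a ring closure of an alpha-diazoimine to a 1,2,3-triazole.

What does the open chain hold? C6 is the diazo carbon: it is double-bonded to N3, which carries the formal positive charge, and N3 is double-bonded to the terminal N1, which carries the formal negative charge. C6 is also bonded to C7, a carbon with one hydrogen, and C7 is double-bonded to N8, the imine nitrogen, which bears a methyl group.

What else sits at the reacting atoms? C6 carries a five-membered ring of three carbons and two oxygens, attached through the carbon that stands between the two oxygens.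

Which bonds have to be broken? On the drawing, none breaks outright.

What does the new bond do to the others? N8-N1 closes a ring of five atoms: N8, C7, C6, N3 and N1. In the product, written with localised bonds, N8-C7 and C6-N3 drop to single bonds and C7-C6 rises to a double bond. The formal charges on N3 and N1 are gone.

Each barrier stands above the reactant at its lowest located minimum; no structure was relaxed in a solvent model: each such model acts on the gas-phase geometries as they are; the barriers told here are electronic energies, all at B3LYP-D3(BJ)/def2-SVP. For this step the calculation gives a barrier of 9.2 kcal/mol in a conductor-like polarizable continuum model of acetonitrile and of 8.8 kcal/mol in the SMD (solvation model based on density) continuum model of acetonitrile; the shift with the change of model is -0.4 kcal/mol. Across the 92 steps counted in this class, the barrier shifts by a median of -0.6 kcal/mol, in eight of ten steps by -0.7 kcal/mol to -0.4 kcal/mol; this step, itself counted, lies at the upper edge of that span. When a further step of the class is taken up, the class's rule gives that step's barrier in the SMD model of acetonitrile as the one in the conductor-like model of acetonitrile less 0.6 kcal/mol; the margin on that is 0.2 kcal/mol (so far does the span reach from its median); the margin is on the shift alone, not on how true either model is. On the present step 9.2 kcal/mol less 0.6 kcal/mol comes out at 8.6 kcal/mol; the calculation in the SMD model of acetonitrile gives 8.8 kcal/mol, and that leaves 0.2 kcal/mol, inside the margin; had nothing been taken off, 0.4 kcal/mol would lie between the two.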